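`C[C:3](=O)[N:4](O)[CH2:1][NH2:5]`

Let us start with the ring in which the bonds change: at the saddle point the reacting atoms C1, N4, C3 and N5 form a ring of four. Here is the whole step on the board, `C[C:3](=O)[N:4](O)[CH2:1][NH2:5]>>O[N:4]=[CH2:1].C[C:3](=O)[NH2:5]`. In the reactant `C[C:3](=O)[N:4](O)[CH2:1][NH2:5]`, N4 carries three things besides its lone pair: the hydroxyl oxygen, the acetyl carbon C3 and the methylene carbon C1. The free amino nitrogen N5 hangs on C1.

What has to happen? N5 reaches across to the carbonyl carbon, and C3-N5 forms. The acetyl group leaves its old nitrogen, and N4-C3 breaks. The amino nitrogen lets go of the methylene carbon, and C1-N5 breaks. What remains between the methylene carbon and the nitrogen with the hydroxyl group is C1-N4, which rises to a double bond. We end with two molecules, `C=NO` and `CC(N)=O`. So the acetyl group has moved from one nitrogen to the other, and the methylene bridge is cut on one side.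

Now the questions we want to put. How high is the saddle point of this step? And how far does that number differ when we evaluate the energy with other methods on the optimised structures?

A word on conventions as we turn to energies: barriers are counted from the minimum at the reactant end of the path; unless something else is named they are given in electronic energy, in the gas phase, at B3LYP-D3(BJ)/def2-SVP. For the climb, the calculation returns a 56.6 kcal/mol barrier in electronic energy above the minimum at the reactant end of the path at B3LYP-D3(BJ)/def2-SVP in the gas phase. Across the step we get a reaction energy in electronic energy between the minima at the two ends of the path at B3LYP-D3(BJ)/def2-SVP in the gas phase that comes to -4.2 kcal/mol.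

Next we take the second entry on our board. We then have a 57.3 kcal/mol barrier in electronic energy above the minimum at the reactant end of the path at B3LYP/def2-SVP//B3LYP-D3(BJ)/def2-SVP in the gas phase. Set beside our starting point, at B3LYP-D3(BJ)/def2-SVP, in electronic energy, the D3(BJ) dispersion term moves the barrier, counted from the minimum at the reactant end of the path, by 0.7 kcal/mol, which counts as about the same. The two ends of the path are linked by a reaction energy in electronic energy between the minima at the two ends of the path at B3LYP/def2-SVP//B3LYP-D3(BJ)/def2-SVP in the gas phase that comes to -6.4 kcal/mol.

Then we take the remaining level on our board. Here the computed result is a 57.0 kcal/mol barrier in electronic energy above the minimum at the reactant end of the path at ωB97M-V/def2-TZVP//B3LYP-D3(BJ)/def2-SVP in the gas phase. The products come with a reaction energy in electronic energy between the minima at the two ends of the path at ωB97M-V/def2-TZVP//B3LYP-D3(BJ)/def2-SVP in the gas phase that comes to -1.6 kcal/mol. And for the barrier, going from B3LYP-D3(BJ)/def2-SVP to ωB97M-V/def2-TZVP//B3LYP-D3(BJ)/def2-SVP, in electronic energy in the gas phase, moves the barrier, counted from the minimum at the reactant end of the path, by 0.4 kcal/mol, which counts as about the same.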